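`FC(F)(F)c1ccc(-[c:6]2[n:9][n:1][n:5](-c3ccccc3)[n:7]2)cc1`

A phenyl group sits on N5, and a phenyl ring with a para trifluoromethyl group sits on C6, in the reaction as drawn: `FC(F)(F)c1ccc(-[c:6]2[n:9][n:1][n:5](-c3ccccc3)[n:7]2)cc1>>FC(F)(F)c1ccc([C:6]#[N+:7][N-:5]c2ccccc2)cc1.[N:9]#[N:1]`. The step drawn here, read from left to right, is a loss of dinitrogen from a 2,5-disubstituted tetrazole to a nitrile imine.

The tetrazole is a five-membered ring of one carbon and four nitrogens. Going round it from the carbon, the atoms run C6, N9, N1, N5, N7, and N7 is bonded back to C6. C6 is the one carbon of the ring. Its ring neighbours are N9 and N7, and its third bond goes to the aryl group. The trifluoromethyl group stands para to that bond, on a carbon of the aryl ring, and the aryl ring separates it from C6. N5 is the one ring nitrogen that bears a substituent: its three neighbours are N1, N7 and a carbon of the phenyl group. N9, N1 and N7 bear neither a substituent nor a hydrogen. C6 and N5 are not bonded to each other: N7 stands between them on one side of the ring, and N9 and N1 stand between them on the other.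

Two ring bonds break in this step: C6-N9 and N5-N1. Each of them joins one atom of the adjacent pair N9 and N1 to the rest of the ring. The two breaks cut the ring into a two-atom fragment and the three-atom chain of C6, N7 and N5, with its two substituents. No new bond joins atoms that were unbonded in the reactant. The two-atom fragment is dinitrogen, `[N:9]#[N:1]`, in which N1-N9 rises to a triple bond. The other fragment is the nitrile imine `FC(F)(F)c1ccc([C:6]#[N+:7][N-:5]c2ccccc2)cc1`, an open chain in which C6-N7 rises to a triple bond, N7 carries a formal positive charge, and N5 carries a formal negative charge.

Both barriers count from the minimum at the reactant end of the path, at B3LYP-D3(BJ)/def2-SVP, with geometries and harmonic frequencies of that level, as an ideal gas at 298.15 K and 1 atm; in this class one molecule passes through the saddle point. From electronic to Gibbs free energy a barrier adds three changes: zero-point energy, thermal enthalpy, and entropy times minus the temperature. A correction of -4.5 kcal/mol leads from 39.0 kcal/mol in electronic energy to 34.5 kcal/mol in free energy. By itself the entropy term is -1.4 kcal/mol: on one molecule's way to the saddle point, translation and nearly all rotation stay as they were. Over 56 counted reactions of the class: a median of -4.3 kcal/mol, -4.9 kcal/mol to -3.9 kcal/mol for four in five; here it lies inside that range. What to try on a further reaction of the class: take off 4.3 kcal/mol, allow a margin of 0.6 kcal/mol; at least four cases in five stayed inside that. Here: 34.7 kcal/mol with the median correction, 34.5 kcal/mol by the calculation: 0.2 kcal/mol apart, inside the margin.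

How often such an estimate holds was counted on some computed cases of the class; for further cases it may hold less often.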